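The step as drawn is `c1ccc2ccccc2c1[C:1](=O)/[CH:7]=[CH:3]/CCc1ccccc1.C([S-:9])CO>>C(Cc1ccccc1)[C@H:3](/[CH:7]=[C:1](/[O-])c1cccc2ccccc21)[S:9]CCO`. The substrate on the left is a ketone: C1 carries the carbonyl oxygen and a naphthyl group, and it is joined to C7, which shares a double bond with C3. C3 bears a two-carbon chain that ends in a phenyl ring. The hydroxyethanethiolate carries its negative charge on S9, with a hydroxyl group two carbons away. In the product on the right, S9 is bonded to C3, which is now a stereocentre. C1 and C7 share the double bond there, and the negative charge stands on the oxygen bonded to C1. Between the two sides the C3-S9 bond forms. C7-C3 becomes a single bond, as does the carbonyl bond from C1 to oxygen, and C1-C7 rises to a double bond. The drawing shows a conjugate addition of a thiolate to an unsaturated carbonyl compound.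

The forecaster was shown the drawings, the changing bonds, the method and the questions, and no number. The forecaster reasoned that in the gas phase the hydroxyl group should stabilize the sulfur anion by folding back onto it or by bridging toward the carbonyl oxygen. It reasoned that this stabilization of the anion should raise the barrier slightly. The forecaster thought that the chain on C3 should donate a little electron density and make that carbon less electrophilic than in an unsubstituted vinyl ketone. The forecaster assumed that a naphthyl group twisted out of the enone plane would offer only limited conjugation with the carbonyl, and that this would leave the enone reasonably electrophilic. The forecaster reasoned from the large size of sulfur and a fairly early transition state that the forming C3-S9 bond should be longer than a normal carbon-sulfur single bond.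

The scale is gas-phase electronic energy, from the partners' complex. The energies and geometries stem from OrbMol v2, a neural network potential. The potential imitates ωB97M-V/def2-TZVPD. A small network taught on related steps at the potential's target DFT level corrected both geometries and energies. The energy balance comes first: the step carries an energy of reaction of 3.5 kcal/mol from the first minimum to the last. Next comes an activation barrier of 8.2 kcal/mol. The blind forecast of 6.0 kcal/mol for the barrier proved 2.2 kcal/mol too low. The barrier counts from a single conformer and arrangement of the partners, and a lower one is not ruled out.

The bonds are the second question. GFN2-xTB provided charges and Wiberg bond orders. The saddle point has C3-S9 with a bond order of 0.44 at the saddle point, C7-C3 with a bond order of 1.44 and C1-C7 with a bond order of 1.28. Between the two partners, the substrate has taken up electron density at the transition state, and the hydroxyethanethiolate has given up electron density at the saddle point. The forming bond itself comes out with a C3-S9 separation of 1.88 Å at the product end and C3-S9 at 2.32 Å at the transition state. The guess of 2.45 Å for C3-S9 lay 0.13 Å too long. A hydrogen bond that is not drawn joins a hydroxyl hydrogen to S9 at all three points. The saddle point lies below the separated partners.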